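`Br[C:7]#[N+:8][O-:5].COC(=O)[C:4]#[C:9]C(F)(F)F`

Let us draw the ring in which the bonds change: O5, N8, C7, C9 and C4, the five reacting atoms that close up at the saddle point. Three of them come from `Br[C:7]#[N+:8][O-:5]`, where the bromine sits on C7 and O5 carries the formal negative charge next to the positive N8. The other two are the alkyne carbons of `COC(=O)[C:4]#[C:9]C(F)(F)F`: C4 bears the methyl ester group, C9 the trifluoromethyl group. Two bonds form, namely C7-C9 and O5-C4. What we get is `COC(=O)[c:4]1[o:5][n:8][c:7](Br)[c:9]1C(F)(F)F`, a ring of five atoms as drawn, with bromine and the trifluoromethyl group on neighbouring carbons and the ester group next to the oxygen.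

Now we need an energy, and with it a convention. We write it at the top of the board: what follows is electronic energy at B3LYP-D3(BJ)/def2-SVP in the gas phase wherever nothing else is named, with each barrier counted from the separated molecules. The saddle point and the minima on both sides were optimised there; every other level we put on the board is a single point on those structures.

So our questions are these. How much of the barrier is the dispersion term? What does a change of basis set do to the number, what does a change of functional do, and what do both do at once?

We start with the dispersion term: at B3LYP-D3(BJ)/def2-SVP, in electronic energy, the D3(BJ) dispersion term lowers the barrier, counted from the separated molecules, by 6.7 kcal/mol.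

Next we keep the functional and exchange the basis set: going from B3LYP-D3(BJ)/def2-SVP to B3LYP-D3(BJ)/def2-TZVP//B3LYP-D3(BJ)/def2-SVP, in electronic energy in the gas phase, raises the barrier, counted from the separated molecules, by 2.5 kcal/mol.

Then we turn to the other functionals. With the first of them, going from B3LYP-D3(BJ)/def2-SVP to PBE0-D3(BJ)/def2-SVP//B3LYP-D3(BJ)/def2-SVP, in electronic energy in the gas phase, moves the barrier, counted from the separated molecules, by 0.6 kcal/mol, which counts as about the same. With the second one, going from B3LYP-D3(BJ)/def2-SVP to ωB97X-D/def2-SVP//B3LYP-D3(BJ)/def2-SVP, in electronic energy in the gas phase, raises the barrier, counted from the separated molecules, by 4.8 kcal/mol. And where both parts of the name are exchanged, going from B3LYP-D3(BJ)/def2-SVP to ωB97X-D/def2-TZVP//B3LYP-D3(BJ)/def2-SVP, in electronic energy in the gas phase, raises the barrier, counted from the separated molecules, by 7.5 kcal/mol.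

Those are the shifts. How high does the barrier itself stand at each level? We write the whole row under the drawing of the ring: keeping the structures of the saddle point and of the minima on both sides as B3LYP-D3(BJ)/def2-SVP gave them, the barrier in electronic energy above the separated molecules in the gas phase is 3.9 kcal/mol at B3LYP-D3(BJ)/def2-SVP, 10.6 kcal/mol at B3LYP/def2-SVP, 6.5 kcal/mol at B3LYP-D3(BJ)/def2-TZVP, 4.6 kcal/mol at PBE0-D3(BJ)/def2-SVP, 8.7 kcal/mol at ωB97X-D/def2-SVP and 11.4 kcal/mol at ωB97X-D/def2-TZVP.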